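`[H]/[N:3]=[C:7]1/[CH:5]=[C:4](O)N[C:9]1=C`

Two sigma bonds define this rearrangement: C4-C9 forms and C9-C7 breaks. The reactant `[H]/[N:3]=[C:7]1/[CH:5]=[C:4](O)N[C:9]1=C` is a five-membered ring that holds one nitrogen atom. C7 carries the exocyclic imine nitrogen N3, C5 is the ring carbon next to it, C4 bears the hydroxyl group, and C9 bears the exocyclic methylene group. C9 and C4 are both bonded to the ring nitrogen, so joining them closes a three-membered ring of C9, that nitrogen and C4. In the product `C=[C:9]1N[C:4]1(O)[CH:5]=[C:7]=[NH:3]` this small ring is in place, and the atoms C5, C7 and N3 hang from C4 as an open chain. Within that chain C4-C5 drops to a single bond, and C7-C5 rises to a double bond. C7 then stands between two double bonds as drawn. The reacting carbon atoms C4, C5, C7 and C9 make up a ring of four atoms at the transition state.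

The drawn structures leave several questions open. How high is the top of the path? Where in the stretch of bond change does the transition state lie? How far has each of the two sigma bonds come at that point? Do the changes run in one stage or in several?

Two conventions are needed to read the answers. For energies, unless something else is named, an energy here is an electronic energy at B3LYP-D3(BJ)/def2-SVP in the gas phase, and a barrier is counted from the minimum at the reactant end of the path. For the bonds, by bond order is meant the Wiberg bond order in the IAO basis.

On the question of stages, the calculation gives a plain answer: along the path the bonds change in one stage.

The walk along the path turns to its top, where the two distances from C9 to its old and new partner are the things to look at. There, 57% into the stretch of the path in which the bonds change, the electronic energy at B3LYP-D3(BJ)/def2-SVP in the gas phase stands at 89.7 kcal/mol above the minimum at the reactant end of the path; C4-C9 is 1.86 Å long (bond order 0.47), C9-C7 is 2.24 Å long (0.27). As for the standing of the two bonds against each other, at the transition state, C9-C7 is further along than C4-C9. For its place, judged by how far the bond changes have come, the transition state is late.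

The height of this point is the barrier of the step, and the calculation gives a barrier of 89.7 kcal/mol in electronic energy above the minimum at the reactant end of the path at B3LYP-D3(BJ)/def2-SVP in the gas phase. A single-point energy on the same geometries gives a barrier of 90.1 kcal/mol in electronic energy above the minimum at the reactant end of the path at ωB97M-V/def2-TZVP//B3LYP-D3(BJ)/def2-SVP in the gas phase.

What remains is the product end of the stretch. The things to check there are the length of the new ring bond, the distance between the two carbon atoms that have parted, and the energy that is left. The calculation shows that 96% into the stretch of the path in which the bonds change, the electronic energy at B3LYP-D3(BJ)/def2-SVP in the gas phase stands at 69.7 kcal/mol above the minimum at the reactant end of the path; C4-C9 is 1.60 Å long (bond order 0.85), C9-C7 is 2.56 Å long (0.02).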